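A: In `CN(C)C(=O)[C:2]1=[C:6](C(F)(F)F)[CH2:7][N:4]=[N:1][CH2:9]1>>CN(C)C(=O)[C:2]([C:6](C(F)(F)F)=[CH2:7])=[CH2:9].[N:4]#[N:1]`, which bonds are made and broken, and how high is the barrier?

B: Start with the bonds, called by their atom labels. C7-N4 breaks and C9-N1 breaks, and these are the two bonds lost outright. No bond forms between atoms that are unconnected in the reactant as drawn. Everything else is a change of order. C7-C6 rises to a double bond, and C2-C9 rises to a double bond. C6-C2 drops to a single bond. N1-N4 rises to a triple bond.

Now walk round the reactant with those changes in mind: `CN(C)C(=O)[C:2]1=[C:6](C(F)(F)F)[CH2:7][N:4]=[N:1][CH2:9]1`. It holds a six-membered ring of four carbons and two nitrogens. C2 carries the dimethylamide group and is joined by a double bond to C6, which carries the trifluoromethyl group. From C6 the ring runs to the methylene carbon C7, then to N4. N4 is joined by a double bond to N1, and N1 is bonded to the second methylene carbon, C9, which closes the ring at C2. The two nitrogens are therefore neighbours, each held to the rest of the ring by one single bond to a methylene carbon.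

Cut those two single bonds and the pair of nitrogens leaves as dinitrogen, `N#N`. What remains of the six ring atoms is then an open chain of four carbons, `[CH2:9]=[C:2]([C:6](=[CH2:7])C(F)(F)F)C(=O)N(C)C`. In that chain C7 and C9 are methylene ends, each in a carbon-carbon double bond, and C6-C2 is the single bond between the two double bonds. The dimethylamide and trifluoromethyl groups stay where they were, on C2 and C6, and none of their bonds stands among the changes. One molecule has become two. What the drawings cannot give us is the height of the saddle point between these two ends, and that is where the calculation comes in.

Energies are electronic, at B3LYP-D3(BJ)/def2-SVP; the barrier is counted from the minimum at the reactant end of the path; each number in a solvent rests on single points at the gas-phase geometries and is set against the gas phase; 0.5 kcal/mol or less counts as about the same.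

The calculation finds a barrier of 11.3 kcal/mol in the gas phase.

In the conductor-like model acetonitrile raises the barrier by 1.0 kcal/mol and toluene raises it by 0.6 kcal/mol.

In SMD acetonitrile raises the barrier by 1.8 kcal/mol and toluene raises it by 1.1 kcal/mol.

The two continuum models part most for acetonitrile: SMD gives a barrier 0.8 kcal/mol higher than the conductor-like model.

The charges are IAO charges.

The labelled atoms are the ring carbons C2, C6, C7 and C9 and the ring nitrogens N1 and N4: C7-N4 and C9-N1 break, C7-C6 and C2-C9 rise to double bonds, C6-C2 drops to a single bond, and N1-N4 rises to a triple bond.

The labelled atoms bear about as much charge, whatever its sign, at the transition state as at the reactant end of the path.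

Take 100 steps computed alike whose labelled atoms bear about as much charge, signs aside, at the transition state: acetonitrile in the conductor-like model lowers the barrier in 51 of them, leaves it about the same in 33 and raises it in 16; this step is among the 16 with the higher barrier; in SMD acetonitrile raises this step's barrier.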